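Student: Here is my step, `Brc1ccc([C:9]#[N+:4][N-:5][C:3](c2ccccc2)=[O:2])cc1>>Brc1ccc(-[c:9]2[o:2][c:3](-c3ccccc3)[n:5][n:4]2)cc1`; how do I read it from the structures, and what can I say about its barrier?

Tutor: Let us begin with what sits on the atoms that react. C9 carries a para-bromophenyl group, with the bromine opposite the point of attachment. C3 carries a phenyl group and is the carbonyl carbon, with O2 as its oxygen. N4 and N5 carry no substituent at all: each is bonded only to its neighbours in the chain. The step drawn here, read from left to right, is a ring closure of an N-acyl nitrile imine to a 1,3,4-oxadiazole.

Now read along that chain from C9 to O2. C9 is joined to N4 by a triple bond, and N4 carries a formal positive charge. N4 is bonded to N5, which carries a formal negative charge. N5 is bonded to C3, and C3 is doubly bonded to O2. The molecule is neutral overall, with its two formal charges on neighbouring nitrogens. The chain has five atoms, and in the reactant its two ends, C9 and O2, share no bond.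

The reaction joins those two ends: C9-O2 forms, a new bond from the carbonyl oxygen to the carbon of the triple bond. Three bonds already present change in order. C3-O2 drops to a single bond. N5-C3 rises to a double bond. C9-N4, drawn triple in the reactant, is drawn double in the product. The bond between the two nitrogens is drawn single on both sides. Nothing is lost from the molecule, and no bond breaks as drawn.

The product, `Brc1ccc(-[c:9]2[n:4][n:5][c:3](-c3ccccc3)[o:2]2)cc1`, has a new five-membered ring of C9, O2, C3, N5 and N4, and it carries no formal charges. O2 now bridges C9 and C3, each of which still bears its aryl group.

In this class one molecule passes through the saddle point; level, geometries and harmonic frequencies: B3LYP-D3(BJ)/def2-SVP; an ideal gas, 298.15 K, 1 atm; barriers count from the reactant at its lowest located minimum.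

The Gibbs free energy of activation is the electronic barrier plus the changes in zero-point energy and thermal enthalpy, plus the entropy term, which is minus the temperature times the change in entropy.

This reaction's barrier: 6.3 kcal/mol in electronic energy, 7.0 kcal/mol in free energy; the correction is +0.7 kcal/mol.

By itself the entropy term is +1.7 kcal/mol: on one molecule's way to the saddle point, translation and nearly all rotation stay as they were.

Over 97 counted reactions of the class: a median of +0.8 kcal/mol, +0.4 kcal/mol to +1.4 kcal/mol for four in five; here it lies inside that range.

What to try on a further reaction of the class: add 0.8 kcal/mol, allow a margin of 0.6 kcal/mol; at least four cases in five stayed inside that.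

This reaction's own sum, 7.1 kcal/mol, misses the computed 7.0 kcal/mol by 0.1 kcal/mol: inside the margin.

How often such an estimate holds was counted on some computed cases of the class; for further cases it may hold less often.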